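`CC1([S@H+:5][SiH2-:7])CC1`

Start with what is drawn. A carbon of a three-membered carbon ring carries a methyl group and the sulfur S5. S5 holds the hydrogen H5 and a positive formal charge, and it is bonded to the silicon Si7, which holds two hydrogens and a negative formal charge. The reaction as drawn is `CC1([S@H+:5][SiH2-:7])CC1>>CC1([S:5][SiH3:7])CC1`. As drawn, from left to right, this step is a shift of a hydrogen from sulfur to silicon in the Lewis adduct of a silylene with a single thiol molecule, the second half of the insertion into the S-H bond, computed in the gas phase.

What has to change can be read from the two sides: Si7-H5 forms and S5-H5 breaks. In the product Si7 holds three hydrogens, S5 holds none, and both formal charges are gone.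

A sceptic asks next where the structures come from. The saddle point and the minima on both sides were optimised at B3LYP-D3(BJ)/def2-SVP, and every other level named here is a single point on those structures. How high does the saddle point stand above the reactant, and what energy separates reactant and product? Unless something else is named, an energy here is an electronic energy at B3LYP-D3(BJ)/def2-SVP in the gas phase and a barrier is counted from the reactant at its lowest located minimum. For the passage of H5, the calculation finds a 15.9 kcal/mol barrier at B3LYP-D3(BJ)/def2-SVP in the gas phase, in electronic energy, above the reactant at its lowest located minimum. Beside it stands a reaction energy of -43.4 kcal/mol at B3LYP-D3(BJ)/def2-SVP in the gas phase, in electronic energy, between the reactant and the product, each at its lowest located minimum.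

Can a barrier from one level be quoted alone? That question can only be taken level by level. Begin with one functional and exchange only the basis set: what number comes out then? This single point gives a 17.2 kcal/mol barrier at B3LYP-D3(BJ)/def2-TZVP//B3LYP-D3(BJ)/def2-SVP in the gas phase, in electronic energy, above the reactant at its lowest located minimum. With it comes a reaction energy of -43.6 kcal/mol at B3LYP-D3(BJ)/def2-TZVP//B3LYP-D3(BJ)/def2-SVP in the gas phase, in electronic energy, between the reactant and the product, each at its lowest located minimum. Set against B3LYP-D3(BJ)/def2-SVP, B3LYP-D3(BJ)/def2-TZVP//B3LYP-D3(BJ)/def2-SVP raises the barrier, counted from the reactant at its lowest located minimum, by 1.3 kcal/mol; both barriers are in electronic energy in the gas phase.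

What does a change of functional alone bring, with the first basis set kept? The step now has a 16.0 kcal/mol barrier at PBE0-D3(BJ)/def2-SVP//B3LYP-D3(BJ)/def2-SVP in the gas phase, in electronic energy, above the reactant at its lowest located minimum. The energy between the two ends appears as a reaction energy of -44.0 kcal/mol at PBE0-D3(BJ)/def2-SVP//B3LYP-D3(BJ)/def2-SVP in the gas phase, in electronic energy, between the reactant and the product, each at its lowest located minimum. Set against B3LYP-D3(BJ)/def2-SVP, PBE0-D3(BJ)/def2-SVP//B3LYP-D3(BJ)/def2-SVP moves the barrier, counted from the reactant at its lowest located minimum, by 0.1 kcal/mol: the two values count as about the same; both barriers are in electronic energy in the gas phase.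

And with both exchanges at once, the second functional on the second basis set? The calculation has a 17.2 kcal/mol barrier at PBE0-D3(BJ)/def2-TZVP//B3LYP-D3(BJ)/def2-SVP in the gas phase, in electronic energy, above the reactant at its lowest located minimum. Next to that comes a reaction energy of -43.9 kcal/mol at PBE0-D3(BJ)/def2-TZVP//B3LYP-D3(BJ)/def2-SVP in the gas phase, in electronic energy, between the reactant and the product, each at its lowest located minimum. Set against B3LYP-D3(BJ)/def2-SVP, PBE0-D3(BJ)/def2-TZVP//B3LYP-D3(BJ)/def2-SVP raises the barrier, counted from the reactant at its lowest located minimum, by 1.3 kcal/mol; both barriers are in electronic energy in the gas phase.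

One functional remains, on the second basis set. What does it assign to this saddle point and these two minima? The step carries a 20.3 kcal/mol barrier at ωB97M-V/def2-TZVP//B3LYP-D3(BJ)/def2-SVP in the gas phase, in electronic energy, above the reactant at its lowest located minimum. Its companion is a reaction energy of -44.8 kcal/mol at ωB97M-V/def2-TZVP//B3LYP-D3(BJ)/def2-SVP in the gas phase, in electronic energy, between the reactant and the product, each at its lowest located minimum. Set against B3LYP-D3(BJ)/def2-SVP, ωB97M-V/def2-TZVP//B3LYP-D3(BJ)/def2-SVP raises the barrier, counted from the reactant at its lowest located minimum, by 4.4 kcal/mol; both barriers are in electronic energy in the gas phase.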